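What has to happen in `C[O:1][CH:8](O)[CH:7](C)[OH:3]>>C[O:1][CH:7](C)[CH:8](O)[OH:3]`, and what does its barrier come to?

C8-O3 and C7-O1 have to be made, and C8-O1 and C7-O3 have to be broken. A class here gathers steps in which the same bonds change; in this step two carbon-oxygen bonds form and two carbon-oxygen bonds break; its fellow members are steps that start from one molecule, from two public data sets, recomputed here. In the steps of one class the same bonds change and the same ones share an atom; the members have at most 9 non-hydrogen atoms.

Start with the reactant, which is a chain of three carbons. C8 stands at one end, C7 is directly bonded to it in the middle, and a methyl carbon stands at the other end. C8 carries one hydrogen, a hydroxyl group and O1, the oxygen of a methoxy group, and it is a hemiacetal carbon. O1 bears its own methyl carbon, separate from the one on C7. C7 carries one hydrogen, the chain's methyl group and O3, a hydroxyl oxygen that bears one hydrogen. O1 and O3 stand on neighbouring carbons of one molecule, and each has to pass to the other carbon. At the saddle point the reacting atoms form a ring of four atoms: C8, O1, C7 and O3. The product has the new bonds C7-O1 and C8-O3: C7 now bears the methoxy group, the methyl group and one hydrogen, and C8 bears two hydroxyl groups and one hydrogen.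

One level throughout, B3LYP-D3(BJ)/def2-SVP, gas phase, geometries and harmonic frequencies included; in this class one molecule passes through the saddle point; each barrier is taken from the minimum at the reactant end of the path. A barrier with zero-point energy is the electronic barrier plus the change in the energy that vibrations retain at absolute zero. For this step the calculation gives 83.6 kcal/mol in electronic energy and 80.0 kcal/mol with zero-point energy: its correction is -3.6 kcal/mol. Among 127 steps of this class the correction runs from -4.2 kcal/mol to -2.8 kcal/mol in four cases of five, with -3.4 kcal/mol as its median; the step told here lies inside that range. An estimate for a further step of the class: its electronic barrier with 3.4 kcal/mol taken off, give or take 0.8 kcal/mol; at least four counted steps in five bear that out. The rule's answer for this step is 80.2 kcal/mol, the calculated barrier 80.0 kcal/mol; they part by 0.2 kcal/mol: inside the margin.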